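The forecaster could see the two drawn structures, the list of bonds that change, the level of theory and the medium; it could see no energy, no length and no bond order. The reactant `C[C@H]1[CH2:7]N[C:5](=[O:3])O1` is a five-membered ring that holds a ring oxygen, the carbonyl carbon C5, a nitrogen and the methylene carbon C7; the carbonyl oxygen O3 stands outside the ring on C5. In the product `C[C@@H]1O[C@:5]2([OH:3])N[C@H:7]12` the former H7 sits on O3, and C7 is bonded to C5, so a three-membered ring of C5, the nitrogen and C7 shares an edge with a four-membered ring that holds the ring oxygen. Set side by side, the two drawings ask for four changes. C7-H7 breaks. O3-H7 forms. C7-C5 forms. C5-O3 drops to a single bond. The reacting atoms C7, H7, O3 and C5 make up a ring of four atoms at the saddle point.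

The forecaster reasoned that the carbonyl group would give up the stabilisation it draws from the nitrogen and the ring oxygen when C5 becomes tetrahedral. It reasoned that H7 would be an ordinary aliphatic hydrogen of no acidity, which would have to reach O3 through a tight geometry. The forecaster judged that the product, a framework of two fused small rings, should stand high above the reactant. From this the forecaster concluded that the transition state should be late, with the new carbon-carbon bond close to its final length and the hydrogen mostly on oxygen. The forecaster expected a very high barrier, since bond breaking, the loss of carbonyl stabilisation and the closing of the small rings would all fall on the same structure.

The geometry comes before the energies. The calculation gives, for the saddle point, C7-C5 at 1.69 Å and O3-H7 at 1.30 Å and C7-H7 at 1.73 Å at the transition state. For comparison, it gives C7-C5 measuring 1.48 Å in the product as the data set optimised it and O3-H7 measuring 0.98 Å. The hydrogen's old bond appears as C7-H7 measuring 1.10 Å in the reactant as the data set optimised it. The vibrational analysis of the saddle point gives a single imaginary frequency of 1957i cm-1. For what follows, by bond order is meant the Wiberg bond order in the IAO basis, by charge the IAO charge, at B3LYP-D3(BJ)/def2-SVP on the data set's geometries. On how far each bond has changed: C7-H7 has made 76% of its change in bond order at the transition state, C7-C5 has made 48% of its change in bond order, and O3-H7 has made 39% of its change in bond order. As an average, the three forming and breaking bonds have made 55% of their change in bond order on average. The carbonyl bond appears as C5-O3 with a bond order of 1.18. The charges give 0.12 e on H7 in the reactant as the data set optimised it and then 0.35 e on H7 at the transition state.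

For the energies, energies are given in electronic energy at B97-D3/def2-mSVP in the gas phase, unless something else is named, and a barrier is counted from the reactant as the data set optimised it. The energies at B97-D3/def2-mSVP are those of the data set of Grambow, Pattanaik and Green; the set checked that the motion of the imaginary mode fits the bonds that change and reports no path followed down from the saddle point; bond orders, charges and any energy named at B3LYP-D3(BJ)/def2-SVP are ours, on the data set's geometries. The calculation gives a barrier of 130.9 kcal/mol in electronic energy at B97-D3/def2-mSVP in the gas phase (above the reactant as the data set optimised it). Between the two sides it gives a reaction energy of 75.9 kcal/mol in electronic energy at B97-D3/def2-mSVP in the gas phase (between the two sides as the data set optimised them). For the back reaction it gives a reverse barrier of 55.0 kcal/mol in electronic energy at B97-D3/def2-mSVP in the gas phase (above the product as the data set optimised it).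

The verdicts go item by item. On the height: the blind forecast of 85.0 kcal/mol for the barrier in electronic energy at B97-D3/def2-mSVP in the gas phase (above the reactant as the data set optimised it) came out 45.9 kcal/mol too low. On the look of the saddle point: the blind forecast that the transition state would be late does not hold: the saddle point is central. On the new carbon-carbon bond: the blind forecast of 1.95 Å for C7-C5 at the transition state came out 0.26 Å too long. On the new bond from oxygen to hydrogen: the forecast of 1.25 Å for O3-H7 came out 0.05 Å too short, which counts as a hit.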